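What can be read off the drawing before any number is asked for? The 2-furyl member runs as `C[CH2:5][OH:6].c1coc([C:2](C2CC2)=[O:7])c1>>C[CH:5]=[O:6].c1coc([C@@H:2](C2CC2)[OH:7])c1`. H5-C5 and O6-H6 break, and H5-C2 and H6-O7 form. The ketone `[O:7]=[C:2](c1ccco1)C1CC1` carries three groups on C2: O7, a cyclopropyl ring and the 2-furyl ring. The other member starts from `[O:7]=[C:2](c1ccccc1Cl)C1CC1`, with a 2-chlorophenyl ring on C2 in place of the 2-furyl ring and a chlorine on the ring carbon next to the one bonded to C2. Ethanol is the same in both. The one change therefore stands directly on an atom that gains a bond.

What should such a change do? The forecaster reasoned that the ring oxygen of the 2-furyl group would push electron density into the carbonyl and would leave C2 less electron-poor. It reasoned that this conjugation would be forfeited once C2 turned tetrahedral. It expected both effects to raise the barrier of the 2-furyl member. The forecaster thought the ortho chlorine would make C2 more electrophilic. It expected the same chlorine to twist the ring out of the carbonyl plane, so that less conjugation would be lost. The forecaster expected the 2-chlorophenyl member to have the lower barrier and put a figure on the gap.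

What has to be fixed before a barrier means anything? Here the level is ωB97M-V/def2-TZVP//B3LYP-D3(BJ)/def2-SVP in the gas phase, energies are told in electronic energy and a barrier is measured from the separated molecules, save where something else is named. The blind forecast that the 2-chlorophenyl member would have the lower barrier holds: the barrier in electronic energy above the separated molecules at ωB97M-V/def2-TZVP//B3LYP-D3(BJ)/def2-SVP in the gas phase for the 2-chlorophenyl member, 27.3 kcal/mol, is lower than that for the 2-furyl member, 31.3 kcal/mol. On the size of the gap, the blind forecast of 2.5 kcal/mol for the gap by which the 2-chlorophenyl member would lie below the other, both barriers taken in electronic energy above the separated molecules at ωB97M-V/def2-TZVP//B3LYP-D3(BJ)/def2-SVP in the gas phase, came out 1.5 kcal/mol too small, which counts as a hit. The barrier in electronic energy above the separated molecules at ωB97M-V/def2-TZVP//B3LYP-D3(BJ)/def2-SVP in the gas phase of the 2-furyl member lies 4.0 kcal/mol above that of the 2-chlorophenyl member.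

An energy says nothing about geometry, so what do the saddle points look like? The charges are IAO charges and the bond orders are of Wiberg's kind, in the IAO basis, at B3LYP-D3(BJ)/def2-SVP. The 2-furyl member shows lengths of 1.36 Å for H5-C2 and 1.14 Å for H6-O7 and 1.34 Å for H5-C5 and 1.26 Å for O6-H6 at the transition state of the 2-furyl member. The 2-chlorophenyl member shows lengths of 1.34 Å for H5-C2 and 1.18 Å for H6-O7 and 1.34 Å for H5-C5 and 1.20 Å for O6-H6 at the transition state of the 2-chlorophenyl member.

The changed group stands on C2. The bond to ask about next is H5-C2, along with H5-C5 at the other side of the moving hydrogen. The two members are about the same in the H5-C2 distance, the H5-C5 distance, the charge on H5, the charge on C5, the charge on O6, the charge on H6, the charge on C2 and the charge on O7, all at the transition state.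

What about H6, moving between O6 and O7? H6-O7 at the transition state of the 2-chlorophenyl member, 1.18 Å, is longer than that bond at the transition state of the 2-furyl member, 1.14 Å. And the bond that breaks at the other oxygen? O6-H6 at the transition state of the 2-furyl member, 1.26 Å, is longer than that bond at the transition state of the 2-chlorophenyl member, 1.20 Å.

How evenly do the bonds change inside each member? At the transition state of the 2-furyl member, H5-C5 and H5-C2 are about equally far along, and H6-O7 and O6-H6 are about equally far along at the transition state of the 2-furyl member. At the transition state of the 2-chlorophenyl member, H5-C2, H6-O7, H5-C5 and O6-H6 are about equally far along. As for the place on the path, the transition state is central in both members.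

Where does the step end? The reaction energy in electronic energy between the separate, relaxed molecules of the two sides at ωB97M-V/def2-TZVP//B3LYP-D3(BJ)/def2-SVP in the gas phase for the 2-chlorophenyl member, 3.3 kcal/mol, is lower than that for the 2-furyl member, 8.4 kcal/mol.

One question remains: what do the barriers look like with the method that gave the geometries? The barrier in electronic energy above the separated molecules at B3LYP-D3(BJ)/def2-SVP in the gas phase for the 2-furyl member, 23.2 kcal/mol, is higher than that for the 2-chlorophenyl member, 17.8 kcal/mol.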